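`[O:8]=[CH2:6].N#[C:2][O:3]C(N)=O`

What has to happen here? C6-O3 forms, O8-C2 forms, O3-C2 breaks, and C6-O8 drops to a single bond, all in the same step. The partners are `[O:8]=[CH2:6]` and `N#[C:2][O:3]C(N)=O`, and the drawn product is `N#[C:2][O:8][CH2:6][O:3]C(N)=O`. Check the drawing before trusting any energy. In the starting molecule, O3 carries the cyano group on one side and the aminocarbonyl group on the other. In the product, O3 keeps the aminocarbonyl group, the cyano group stands on O8, and the methylene carbon C6 links O8 and O3. At the saddle point, the reacting atoms C2, O3, C6 and O8 form a ring of four atoms.

Where does that saddle point come from? It was optimised at B3LYP-D3(BJ)/def2-SVP, as were the minima on both sides, and every other level named below is a single point on those geometries. A barrier is therefore always a barrier at some level, and a careful reader has two things to ask. How far does the number differ from level to level? And what is the figure at each one? Which of them deserves trust stays an open question. Barriers are counted from the separated molecules; unless something else is named they are given in electronic energy, in the gas phase, at B3LYP-D3(BJ)/def2-SVP.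

Take the shifts before the figures. What does the dispersion term do, the term that is absent from B3LYP/def2-SVP? At B3LYP-D3(BJ)/def2-SVP, in electronic energy, the D3(BJ) dispersion term lowers the barrier, counted from the separated molecules, by 3.7 kcal/mol. What happens on moving to M06-2X/def2-TZVP, with its own functional and its own basis set? In electronic energy in the gas phase, the change from B3LYP-D3(BJ)/def2-SVP to M06-2X/def2-TZVP//B3LYP-D3(BJ)/def2-SVP raises the barrier, counted from the separated molecules, by 3.4 kcal/mol. And on moving to the remaining level? In electronic energy in the gas phase, the change from B3LYP-D3(BJ)/def2-SVP to ωB97M-V/def2-TZVP//B3LYP-D3(BJ)/def2-SVP raises the barrier, counted from the separated molecules, by 2.6 kcal/mol.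

Only now can the figures themselves be checked, level by level. With the saddle point and the minima on both sides kept as optimised at B3LYP-D3(BJ)/def2-SVP, the barrier in electronic energy above the separated molecules in the gas phase comes to 45.2 kcal/mol at B3LYP-D3(BJ)/def2-SVP, 48.9 kcal/mol at B3LYP/def2-SVP, 48.6 kcal/mol at M06-2X/def2-TZVP and 47.8 kcal/mol at ωB97M-V/def2-TZVP.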